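`c1cc([C:2]([CH2:9][O:5][CH:4]=[CH2:8])=[CH2:1])ccn1`

Two bonds have to change outright in this step: a new bond C8-C1 forms between two carbons, and O5-C9 breaks, cutting an oxygen loose from a carbon. To see where those atoms sit, take the starting material, `c1cc([C:2]([CH2:9][O:5][CH:4]=[CH2:8])=[CH2:1])ccn1`, plain form `C=COCC(=C)c1ccncc1`, and walk along its chain. The oxygen O5 stands between two carbons. On one side is C4, which carries one hydrogen and is double-bonded to the methylene end C8. On the other side is the methylene C9, which is joined to C2. C2 is double-bonded to a second methylene end, C1, and also carries the pyridine ring, attached through the ring carbon opposite the nitrogen. The six reacting atoms therefore run in one line: C1, C2, C9, O5, C4, C8. The pyridine ring is the one substituent on that line, and it stands on C2, the inner atom of the carbon-carbon double bond at that end.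

The two ends of the line, C1 and C8, are the atoms that meet, so the reacting atoms form a ring of six in the transition state, a chair. Around that ring the other bonds shift in the same step. C4-O5 rises to a double bond and C8-C4 drops to a single bond. C9-C2 rises to a double bond and C2-C1 drops to a single bond.

The product is `c1cc([C:2](=[CH2:9])[CH2:1][CH2:8][CH:4]=[O:5])ccn1`, plain form `C=C(CCC=O)c1ccncc1`, an open-chain aldehyde. O5 is now the aldehyde oxygen on C4. From C4 the chain runs through the two methylenes C8 and C1 to C2. The pyridine ring is still on C2, attached as it was, and C9 is now the methylene end of the double bond at C2.

55 reactions that we have computed ourselves make up a card of this reaction's class: each, as drawn, a Claisen-type [3,3]-sigmatropic rearrangement of an allyl vinyl or allyl aryl ether, sulfide or amine, each with a path that joins its two ends; all of them are computed here along the path that passes through a chair-shaped saddle point, and start from a 5-substituted allyl vinyl ether. The level is ωB97M-V/def2-TZVP//B3LYP-D3(BJ)/def2-SVP in the gas phase, the energies are electronic, and a barrier counts from the minimum at the reactant end of the path. The card's barriers have a median of 30.3 kcal/mol; eight of ten lie between 26.8 kcal/mol and 32.8 kcal/mol. How far such an estimate carries, the members show: left out in turn and given the median of the others, they are missed by 1.9 kcal/mol on the mean; for 62% of them the estimate lies within two kcal/mol. For this reaction the estimate, the median of the other members, is 30.4 kcal/mol. The calculation gives a barrier of 29.0 kcal/mol. This barrier lies inside the span in which eight of ten of the card's barriers lie. At 1.4 kcal/mol too high, the estimate's miss is about as large as the card's mean error of 1.9 kcal/mol. At the saddle point, for C8-C1 the card's middle eight tenths run from 2.24 Å to 2.38 Å, the card's estimate is 2.33 Å, the calculated length 2.31 Å; for O5-C9 the card's middle eight tenths run from 1.82 Å to 1.93 Å, the card's estimate is 1.90 Å, the calculated length 1.89 Å. By how far its bonds have changed, this is a central transition state.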